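`C=C/[CH:9]=[N+:7](/C)[O-:1].CC(=O)N(C)C[C:6]#[CH:4]`

The ring of reacting atoms at the saddle point has five members, O1, N7, C9, C4 and C6, and they come from this step: `C=C/[CH:9]=[N+:7](/C)[O-:1].CC(=O)N(C)C[C:6]#[CH:4]>>C=C[C@@H:9]1[N:7](C)[O:1][C:6](CN(C)C(C)=O)=[CH:4]1`. As drawn, from left to right, this step is a 1,3-dipolar cycloaddition of a nitrone to an alkyne.

What does the drawing alone show? In the nitrone, C9 carries the vinyl group and is double-bonded to N7, which bears a methyl group, a formal positive charge and O1 with its formal negative charge. In the alkyne, C4 is the terminal carbon and C6 carries the methylene group that leads to the amide nitrogen. Two bonds form, C9-C4 and O1-C6. C9-N7 drops to a single bond, and C4-C6 goes from triple as drawn to double.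

Two questions stay open, and the drawing settles neither. How high is the barrier to this ring closure? And how far does that number differ from level to level? The saddle point and the minima on both sides were optimised at B3LYP-D3(BJ)/def2-SVP; every other level used here is a single point on those geometries. The level is B3LYP-D3(BJ)/def2-SVP in the gas phase, the energies are given in electronic energy and a barrier is counted from the separated molecules, unless something else is named.

The geometry's own level brings a barrier that comes to 8.1 kcal/mol above the separated molecules, in electronic energy at B3LYP-D3(BJ)/def2-SVP in the gas phase. What does a change of basis set give? Next comes a barrier that comes to 7.2 kcal/mol above the separated molecules, in electronic energy at B3LYP-D3(BJ)/6-31G(d)//B3LYP-D3(BJ)/def2-SVP in the gas phase. And a change of both functional and basis set? The calculation arrives at a barrier that comes to 11.8 kcal/mol above the separated molecules, in electronic energy at M06-2X/6-311+G(d,p)//B3LYP-D3(BJ)/def2-SVP in the gas phase.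

The two ends of the path need the same check. What separates them? The geometry's own level has a -45.7 kcal/mol reaction energy between the separate, relaxed molecules of the two sides, in electronic energy at B3LYP-D3(BJ)/def2-SVP in the gas phase. The change of basis set brings a -47.4 kcal/mol reaction energy between the separate, relaxed molecules of the two sides, in electronic energy at B3LYP-D3(BJ)/6-31G(d)//B3LYP-D3(BJ)/def2-SVP in the gas phase. The change of both brings a -46.6 kcal/mol reaction energy between the separate, relaxed molecules of the two sides, in electronic energy at M06-2X/6-311+G(d,p)//B3LYP-D3(BJ)/def2-SVP in the gas phase.

How large is each shift of the barrier, measured from the level of the geometry? Take the change of basis set: in electronic energy in the gas phase, the change from B3LYP-D3(BJ)/def2-SVP to B3LYP-D3(BJ)/6-31G(d)//B3LYP-D3(BJ)/def2-SVP moves the barrier, counted from the separated molecules, by 0.9 kcal/mol: the two values count as about the same. Then the change of both: in electronic energy in the gas phase, the change from B3LYP-D3(BJ)/def2-SVP to M06-2X/6-311+G(d,p)//B3LYP-D3(BJ)/def2-SVP raises the barrier, counted from the separated molecules, by 3.7 kcal/mol.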